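`C1[CH:9]=[CH:1][CH:5]=[CH:2]1.CN(C)/[CH:3]=[CH:6]/C#N`

Let us start with the bonds. C9-C3 forms and C2-C6 forms; these are the two new bonds between the ring carbons of `C1[CH:9]=[CH:1][CH:5]=[CH:2]1` and the alkene carbons of `CN(C)/[CH:3]=[CH:6]/C#N`. Inside the five-membered ring, C9-C1 drops to a single bond, C5-C2 drops to a single bond, and C1-C5 rises to a double bond. In the alkene partner, C3-C6 drops to a single bond. C3 bears the dimethylamino group and C6 bears the cyano group, and both groups are still there in the bicyclic product `CN(C)[C@@H]1[C@@H](C#N)[C@H]2C=C[C@@H]1C2`.

At the saddle point the reacting atoms form a ring of six atoms, and the approach is endo. We located that saddle point, and the minima on both sides of it, at B3LYP-D3(BJ)/def2-SVP in the gas phase. Every other level on our board is a single point on those geometries.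

What do we want to know? How high is this barrier, and how does the number differ when we name another level?

A word on our bookkeeping: unless something else is named, an energy here is an electronic energy at B3LYP-D3(BJ)/def2-SVP in the gas phase, and a barrier is counted from the separated molecules.

We take the shifts ahead of the barriers, one level at a time. We begin by leaving out the dispersion term: in electronic energy in the gas phase, the change from B3LYP-D3(BJ)/def2-SVP to B3LYP/def2-SVP//B3LYP-D3(BJ)/def2-SVP raises the barrier, counted from the separated molecules, by 11.1 kcal/mol. Next we take the other basis set as well: in electronic energy in the gas phase, the change from B3LYP-D3(BJ)/def2-SVP to B3LYP/6-31G(d)//B3LYP-D3(BJ)/def2-SVP raises the barrier, counted from the separated molecules, by 9.9 kcal/mol. With the dispersion term back in place, in electronic energy in the gas phase, the change from B3LYP-D3(BJ)/def2-SVP to B3LYP-D3(BJ)/6-31G(d)//B3LYP-D3(BJ)/def2-SVP lowers the barrier, counted from the separated molecules, by 1.2 kcal/mol. For the remaining level on the board, in electronic energy in the gas phase, the change from B3LYP-D3(BJ)/def2-SVP to PBE0-D3(BJ)/def2-TZVP//B3LYP-D3(BJ)/def2-SVP moves the barrier, counted from the separated molecules, by 0.2 kcal/mol, which counts as about the same.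

Now the barriers themselves, in that same order. At the geometry's own level the calculation finds a barrier of 21.4 kcal/mol in electronic energy above the separated molecules at B3LYP-D3(BJ)/def2-SVP in the gas phase. Then we write down a barrier of 32.5 kcal/mol in electronic energy above the separated molecules at B3LYP/def2-SVP//B3LYP-D3(BJ)/def2-SVP in the gas phase. Beside it stands a barrier of 31.2 kcal/mol in electronic energy above the separated molecules at B3LYP/6-31G(d)//B3LYP-D3(BJ)/def2-SVP in the gas phase. The fourth entry is a barrier of 20.1 kcal/mol in electronic energy above the separated molecules at B3LYP-D3(BJ)/6-31G(d)//B3LYP-D3(BJ)/def2-SVP in the gas phase. The board closes with a barrier of 21.6 kcal/mol in electronic energy above the separated molecules at PBE0-D3(BJ)/def2-TZVP//B3LYP-D3(BJ)/def2-SVP in the gas phase.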